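The bonds to track in `C1COC([C@H:9]([CH:2]=[CH2:4])[O:6][C:1]#[N:5])O1>>C1COC(/[CH:9]=[CH:2]/[CH2:4][N:5]=[C:1]=[O:6])O1` are N5-C4, which has to form, and O6-C9, which has to break. As drawn, from left to right, this step is a [3,3]-sigmatropic rearrangement of an allylic cyanate or thiocyanate to an isocyanate or isothiocyanate.

Reactant, read off the drawing. C9 is a stereocentre and carries four things: one hydrogen, the oxygen O6, a vinyl group made of C2 and C4, and a ring carbon of a five-membered cyclic acetal. That ring carbon bears one hydrogen and both ring oxygens, and a two-carbon bridge joins the two oxygens to close the ring. O6 carries the cyano group, with C1 triple-bonded to N5, so the cyanate unit is attached to C9 through oxygen. C2 bears one hydrogen. C4 is the methylene end of the vinyl group, with two hydrogens. None of the acetal ring atoms has a label, and the ring stays attached to C9 as drawn on both sides.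

Beside the two bonds above, four others change order. C1-O6 rises to a double bond, N5-C1 drops to a double bond, C9-C2 rises to a double bond and C2-C4 drops to a single bond. At the saddle point the six reacting atoms form a ring: O6, C1, N5, C4, C2, C9, and back to O6.

New in the product: N5 sits on the methylene C4, and C1 is double-bonded to both N5 and O6, which makes an isocyanate. C9 is now an alkene carbon bearing one hydrogen and the acetal ring, with its stereocentre gone, and the new double bond to C2 is drawn trans.

Electronic energies in the gas phase, barriers from the reactant at its lowest located minimum; both levels on geometries from B3LYP-D3(BJ)/def2-SVP. The barrier of this step: 15.1 kcal/mol at B3LYP/def2-SVP; 13.9 kcal/mol at B3LYP-D3(BJ)/def2-SVP; the move, -1.2 kcal/mol. The 165 steps of its class computed alike show -1.8 kcal/mol in the median for that change, eight of ten between -2.7 kcal/mol and -0.8 kcal/mol: this step lies inside that span. For a next step of this class computed alike: add the class's median to the barrier at B3LYP/def2-SVP and allow for 1.0 kcal/mol: so near the sum came to the barrier at B3LYP-D3(BJ)/def2-SVP in eight of ten or more of these steps. Tried on this step: 13.3 kcal/mol expected, 13.9 kcal/mol found at B3LYP-D3(BJ)/def2-SVP: off by 0.6 kcal/mol, inside the allowance.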